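Two bonds have to be made in `c1ccc([C:1]#[N+:7][S-:6])cc1.C=CC[CH:5]=[CH2:3]>>C=CC[C@H:5]1[C:1](c2ccccc2)=[N:7][S:6][CH2:3]1`: C1-C5 and S6-C3 form. None is drawn as breaking outright, yet C5-C3 drops to a single bond, and C1-N7, drawn triple on the left, stands double on the right. On the left, N7 carries the positive formal charge and S6 the negative one. C1 bears the phenyl ring, C5 bears the allyl chain, and C3 is a methylene end. In `C=CC[C@@H:5]1[CH2:3][S:6][N:7]=[C:1]1c1ccccc1`, the atoms C5, C1, N7, S6 and C3 make up a five-membered ring. The other carbon-carbon double bond of `C=CCC=C` stands unchanged.

The step drawn here, read from left to right, is a 1,3-dipolar cycloaddition of a nitrile sulfide to an alkene.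

Which structures do the energies rest on? The saddle point and the minima on both sides were optimised at B3LYP-D3(BJ)/def2-SVP in the gas phase. Every other level here is a single point on those structures. Two questions are open: how high does the barrier stand at each level, and how far does each value lie from the one at the geometry's own level?

How high is the barrier, then? For the energies, unless the sentence names something else, read every energy as electronic energy at B3LYP-D3(BJ)/def2-SVP in the gas phase and every barrier as measured from the separated molecules. The calculation gives a 4.9 kcal/mol barrier at B3LYP-D3(BJ)/def2-SVP in the gas phase, in electronic energy, above the separated molecules. The single points come next. One of them yields a 4.9 kcal/mol barrier at B3LYP-D3(BJ)/6-31G(d)//B3LYP-D3(BJ)/def2-SVP in the gas phase, in electronic energy, above the separated molecules. Another returns a 6.7 kcal/mol barrier at PBE0-D3(BJ)/def2-TZVP//B3LYP-D3(BJ)/def2-SVP in the gas phase, in electronic energy, above the separated molecules. A further one brings an 11.1 kcal/mol barrier at M06-2X/def2-TZVP//B3LYP-D3(BJ)/def2-SVP in the gas phase, in electronic energy, above the separated molecules. The last of them comes to a 9.4 kcal/mol barrier at ωB97M-V/def2-TZVP//B3LYP-D3(BJ)/def2-SVP in the gas phase, in electronic energy, above the separated molecules.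

What does the whole step yield, from the left side of the arrow to the right? The optimised structures have a reaction energy of -45.2 kcal/mol at B3LYP-D3(BJ)/def2-SVP in the gas phase, in electronic energy, between the separate, relaxed molecules of the two sides. In the same order, the single points yield a reaction energy of -46.4 kcal/mol at B3LYP-D3(BJ)/6-31G(d)//B3LYP-D3(BJ)/def2-SVP in the gas phase, in electronic energy, between the separate, relaxed molecules of the two sides. Next stands a reaction energy of -52.7 kcal/mol at PBE0-D3(BJ)/def2-TZVP//B3LYP-D3(BJ)/def2-SVP in the gas phase, in electronic energy, between the separate, relaxed molecules of the two sides. Then comes a reaction energy of -47.0 kcal/mol at M06-2X/def2-TZVP//B3LYP-D3(BJ)/def2-SVP in the gas phase, in electronic energy, between the separate, relaxed molecules of the two sides. The list closes with a reaction energy of -52.8 kcal/mol at ωB97M-V/def2-TZVP//B3LYP-D3(BJ)/def2-SVP in the gas phase, in electronic energy, between the separate, relaxed molecules of the two sides.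

How far does each barrier lie from the value at the geometry's own level? Going through the levels in the same order, in electronic energy in the gas phase, the change from B3LYP-D3(BJ)/def2-SVP to B3LYP-D3(BJ)/6-31G(d)//B3LYP-D3(BJ)/def2-SVP moves the barrier, counted from the separated molecules, by 0.0 kcal/mol: the two values count as about the same. Next, in electronic energy in the gas phase, the change from B3LYP-D3(BJ)/def2-SVP to PBE0-D3(BJ)/def2-TZVP//B3LYP-D3(BJ)/def2-SVP raises the barrier, counted from the separated molecules, by 1.8 kcal/mol. For the saddle point at the following level, in electronic energy in the gas phase, the change from B3LYP-D3(BJ)/def2-SVP to M06-2X/def2-TZVP//B3LYP-D3(BJ)/def2-SVP raises the barrier, counted from the separated molecules, by 6.2 kcal/mol. Finally, in electronic energy in the gas phase, the change from B3LYP-D3(BJ)/def2-SVP to ωB97M-V/def2-TZVP//B3LYP-D3(BJ)/def2-SVP raises the barrier, counted from the separated molecules, by 4.5 kcal/mol.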